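Let us write the step on the board and read it slowly: `COC(=O)[N:9]=[N+:1]=[N-:2].COC[C:6]#[C:4]C>>COC[c:6]1[n:2][n:1][n:9](C(=O)OC)[c:4]1C`. We start on the left with the azide chain. N9 carries the methoxycarbonyl group, bonded through its carbonyl carbon. N1 stands in the middle of the chain with a formal plus charge, and N2 stands at the open end with a formal minus charge and nothing on it but N1. N9-N1 and N1-N2 are both drawn as double bonds. In the other molecule, C4-C6 is drawn as a triple bond, and each of its carbons bears one group: a methyl group on C4 and a methoxymethyl group on C6, whose methoxy oxygen sits one carbon away from C6.

On the right, five atoms stand in one ring, in the order C6, N2, N1, N9, C4. The methoxycarbonyl group stays on N9, the methyl group on C4 and the methoxymethyl group on C6. Two bonds form as drawn, N9-C4 and N2-C6, so the nitrogen with the carbonyl group meets the carbon with the methyl group, and the open end of the chain meets the carbon with the methoxymethyl group. N1 takes on no new partner. The step drawn here, read from left to right, is a 1,3-dipolar cycloaddition of an azide to an alkyne.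

We need two conventions for walking the path. The first is that unless something else is named, an energy here is an electronic energy at B3LYP-D3(BJ)/def2-SVP in the gas phase and a barrier is counted from the complex of the two partners. The second is that bond orders are Wiberg bond orders in the IAO basis.

How long are N9-C4 and N2-C6 at the point we take next, and what is the energy there? 24% into the stretch of the path in which the bonds change, the electronic energy at B3LYP-D3(BJ)/def2-SVP in the gas phase stands at 20.5 kcal/mol above the complex of the two partners; N9-C4 is 2.33 Å long (bond order 0.18), N2-C6 is 2.20 Å long (0.25).

Now we turn to the saddle point. Where does the transition state lie? The transition state is reached at 29% of the stretch of the path in which the bonds change. How high does it stand? The calculation gives a 20.7 kcal/mol barrier at B3LYP-D3(BJ)/def2-SVP in the gas phase, in electronic energy, above the complex of the two partners. Beside it stands a 24.6 kcal/mol barrier at ωB97M-V/def2-TZVP//B3LYP-D3(BJ)/def2-SVP in the gas phase, in electronic energy, above the complex of the two partners. Going by the two forming bonds, is this transition state early or late? Early or late is judged here by the bond orders: on average the two forming bonds have come 21% of their way at the transition state (early under 40%, late over 60%), which makes it early; the place on the way, in per cent of the stretch, is a second measure. The path has a single stage.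

How do N9-C4 and N2-C6 stand on the product side of the saddle point? 99% into the stretch of the path in which the bonds change, the electronic energy at B3LYP-D3(BJ)/def2-SVP in the gas phase stands at 35.6 kcal/mol below the complex of the two partners; N9-C4 is 1.48 Å long (bond order 1.10), N2-C6 is 1.39 Å long (1.22). The path goes on beyond the point at 99% of that stretch: the energy there is still 25.7 kcal/mol above the minimum at the product end of the path. The step as drawn carries a reaction energy of -61.3 kcal/mol at B3LYP-D3(BJ)/def2-SVP in the gas phase, in electronic energy, between the minima at the two ends of the path.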